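Two groups flank the three-carbon chain that reacts: a silyl group at one end and an aromatic ring at the other. The reaction as drawn is `FC(F)(F)c1ccc(/[CH:5]=[CH:2]/[CH2:1][SiH3:3])cc1>>FC(F)(F)c1ccc([C@@H:5]([CH:2]=[CH2:1])[SiH3:3])cc1`. The step drawn here, read from left to right, is a 1,3-silyl shift of an allylsilane.

The reacting chain of the reactant runs C1, C2, C5. C1 is a methylene carbon: besides its two hydrogens, it is bonded to C2 and to the silicon atom Si3. Si3 carries three hydrogens, and C1 is its one carbon neighbour. C2 bears one hydrogen and is joined to C5 by the double bond of the chain. That double bond is drawn trans, with C1 and the aromatic ring on opposite sides of it. C5 bears one hydrogen and the benzene ring, and this ring carries a trifluoromethyl group para to C5. The reactant as drawn has no stereocentre. C1 and C5 are the two ends of the chain, each bonded to the central atom C2.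

Four bonds change between the two structures, all of them within the chain or at silicon; the benzene ring and the trifluoromethyl group keep all their bonds. Si3-C5 forms and Si3-C1 breaks. C1-C2 rises to a double bond, and C2-C5 drops to a single bond. In the product, C1 and C2 make up a vinyl group with C1 as its terminal methylene, and C5 is a stereocentre, drawn with one defined configuration, bearing hydrogen, the silyl group, the vinyl group and the substituted benzene ring.

The geometries come from B3LYP-D3(BJ)/def2-SVP; the barriers, electronic energies in the gas phase, count from the reactant at its lowest located minimum. At M06-2X/def2-TZVP this step's barrier is 44.8 kcal/mol, at ωB97M-V/def2-TZVP 46.8 kcal/mol: a move by +2.0 kcal/mol. That move has a median of +1.6 kcal/mol in its class (135 steps computed alike) and runs from +1.1 kcal/mol to +2.0 kcal/mol in eight of ten: this step lies at the upper edge of that span. A next step of this class computed alike: its barrier at M06-2X/def2-TZVP plus the class's median, give or take 0.5 kcal/mol, is what to expect at ωB97M-V/def2-TZVP: it held in eight of ten or more of these steps. For this step too the sum came within the allowance: 46.4 kcal/mol, 0.4 kcal/mol from its barrier at ωB97M-V/def2-TZVP; without the median added the miss is 2.0 kcal/mol; this step is itself among the 135 steps counted.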